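How far along its path does the saddle point of this step lie, and where does that put it among steps of its own kind?

Let us begin with the groups on the reacting atoms, reading them off the reaction as drawn: `CC(=O)[C:7]#[N+:2][O-:9].COC[C:8]#[C:4]C>>COC[c:8]1[o:9][n:2][c:7](C(C)=O)[c:4]1C`. On the left, C7 carries an acetyl group, whose carbonyl carbon is bonded directly to C7. C7 is triple-bonded to N2, and N2 is bonded to O9. As drawn, N2 holds a formal positive charge and O9 a formal negative charge. O9 has no bond to any atom besides N2. The partner molecule has its triple bond between C8 and C4. C8 carries a methoxymethyl group: a methylene carbon is bonded to C8, and the ether oxygen is bonded to that methylene carbon. C4 carries a methyl group. Neither end of this triple bond bears a hydrogen, and the two ends carry different groups.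

As drawn, from left to right, this step is a 1,3-dipolar cycloaddition of a nitrile oxide to an alkyne.

Now follow the atoms across the arrow. Two bonds form. C7-C4 forms between the carbon of the nitrile oxide and the alkyne carbon with the methyl group. O9-C8 forms between the oxygen of the nitrile oxide and the alkyne carbon with the methoxymethyl group. Walk round the product: C8 is joined to O9, O9 to N2, N2 to C7, C7 to C4, and C4 back to C8, so a ring of five atoms closes. C7-N2 and C4-C8 are drawn as triple bonds on the left, and on the right both are bonds of that ring. The acetyl group stays on C7, the methyl group on C4 and the methoxymethyl group on C8, so the carbon with the methyl group stands in the ring between the two others. The product as drawn shows no formal charge on N2 or O9.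

At the saddle point, the reacting atoms C7, N2, O9, C8 and C4 form a ring of five atoms. The path was followed from that point to both ends, and the question for C7-C4 and O9-C8 is how far each has come there.

Counted from the complex of the two partners, the energies are electronic, at B3LYP-D3(BJ)/def2-SVP in the gas phase; how far a bond has come is measured by the share made of its change in Wiberg bond order from end to end of the path. 14.9 kcal/mol up to the saddle point, -77.8 kcal/mol from end to end of the path. The saddle point in numbers: C7-C4 2.27 Å (bond order 0.25) and O9-C8 2.41 Å (bond order 0.16). The 118 steps of its class, computed alike, have a median of 18% for how far the two forming bonds have come at the saddle point, and eight of ten lie between 16% and 20%; here it is 17% on the mean: this step lies at the lower edge of that span, within a point of its end. Of these steps the half with a reaction energy of -76.2 kcal/mol or under has its saddle points at a median of 17%, the other half at 19%: in this class the bonds have come less far at the saddle points of the more downhill steps; this step is of the more downhill half. Its class beside two others computed alike, in the order of their median reaction energies; each gives that median and the median of how far the bonds have come at the saddle points: this step's own class, 118 steps: -76.2 kcal/mol, 18%; 94 steps of the kind a six-electron ring closure of a dienylketene to a cyclohexa-2,4-dienone: -28.2 kcal/mol, 28%; 509 steps of the kind a Cope rearrangement: -2.0 kcal/mol, 49%. In this step's class the bonds have come within 2 points of the class's median in eight of ten or more of the steps: so much to allow for on a next step of the class; less far the more downhill that next step is.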